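How high is the climb that takes this open chain into a ring of five atoms?

The reaction as drawn is `CC[C:9](=[O:6])[CH-:1][N+:5]#[C:2]COC>>CC[c:9]1[o:6][c:2](COC)[n:5][cH:1]1`.

As drawn, from left to right, this step is a ring closure of a C-acyl nitrile ylide to an oxazole.

On the left, C1 carries the formal negative charge and N5 the formal positive charge. C1 is bonded to N5 and to the carbonyl carbon C9, which also bears the ethyl group and O6. N5 is joined to C2 by a triple bond, and C2 bears the methoxymethyl group. The drawing shows one new bond, C2-O6, and it closes the ring. Around it the other bonds of the chain are redrawn: C9-O6 drops to a single bond, C1-C9 gains double-bond character, and C2-N5, triple on the left, becomes a ring bond on the right.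

How close are C2 and O6 at the saddle point? The optimised structure has a C2-O6 distance of 2.44 Å at the transition state, and the finished ring has a C2-O6 distance of 1.37 Å at the product end of the path.

How far has the new bond come at that distance? Here, by bond order is meant the Wiberg bond order in the IAO basis, by charge the IAO charge, at B3LYP-D3(BJ)/def2-SVP. The saddle point shows C2-O6 with a bond order of 0.19 at the transition state, and C2-O6 has covered 13% of the way to its product bond order.

And the bonds around it? The same structure has C2-N5 with a bond order of 2.15, C9-O6 with a bond order of 1.61 and C1-C9 with a bond order of 1.22.

Where does this structure lie between the two ends of the path? In the calculation, the transition state is early.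

What happens to the charge on the two atoms that are meeting? The carbon end has a charge of 0.02 e on C2 at the reactant end of the path and a charge of 0.12 e on C2 at the transition state. The oxygen end has a charge of -0.46 e on O6 at the reactant end of the path and a charge of -0.48 e on O6 at the transition state.

Now the climb itself. Throughout, energies are given in free energy (harmonic, 1 M) at ωB97M-V/def2-TZVP//B3LYP-D3(BJ)/def2-SVP in the gas phase and a barrier is counted from the reactant at its lowest located minimum, unless something else is named. The ring closure has a barrier of 2.8 kcal/mol at ωB97M-V/def2-TZVP//B3LYP-D3(BJ)/def2-SVP in the gas phase, in free energy (harmonic, 1 M), above the reactant at its lowest located minimum.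

How much does that height depend on the functional? Across the methods, one set of structures, the saddle point and the minima on both sides as optimised at B3LYP-D3(BJ)/def2-SVP, gives a barrier in free energy (harmonic, 1 M) above the reactant at its lowest located minimum in the gas phase of 4.0 kcal/mol at B3LYP-D3(BJ)/def2-SVP, 4.6 kcal/mol at M06-2X/6-311+G(d,p), 4.8 kcal/mol at M06-2X/def2-TZVP, 3.9 kcal/mol at PBE0-D3(BJ)/def2-SVP and 2.8 kcal/mol at ωB97M-V/def2-TZVP.

Does a continuum around the molecule alter the height? For the polar medium, going from the gas phase to the SMD (solvation model based on density) continuum model of acetonitrile at B3LYP-D3(BJ)/def2-SVP, in electronic energy, raises the barrier, counted from the reactant at its lowest located minimum, by 1.2 kcal/mol.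

Where does the step end? The path from open chain to ring closes with a reaction energy of -42.2 kcal/mol at ωB97M-V/def2-TZVP//B3LYP-D3(BJ)/def2-SVP in the gas phase, in free energy (harmonic, 1 M), between the reactant and the product, each at its lowest located minimum.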